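`[H]/[C-:9]=[N+:8](\N)C=O.[CH4:4]`

Two groups sit on the nitrogen N8 in `[H]/[C-:9]=[N+:8](\N)C=O.[CH4:4]>>N[N:8](C=O)[CH2:9][CH3:4]`, an amino group and a formyl group, and the neighbouring carbon C9 carries one hydrogen. The steps of one class all share one pattern of changing bonds between the same elements; in this step a carbon-carbon bond forms, a carbon-hydrogen bond forms, a carbon-hydrogen bond breaks and a carbon-nitrogen double bond becomes a single bond; the members are steps that start from two molecules, taken from a public data set and computed anew. In the steps of one class the same bonds change and the same ones share an atom; the members have at most 10 non-hydrogen atoms. C9 and N8 are joined by a double bond as drawn, with a formal negative charge on C9 and a formal positive charge on N8. The other molecule is methane, `[CH4:4]`, whose carbon C4 bears four hydrogens, H4 among them; no functional group sits on C4. The two reactants share no bond as drawn. The C4-H4 bond breaks, and the C9-H4 bond forms. The C9-C4 bond forms in the same step, so C9 is the atom at which both new bonds meet. C9-N8 drops to a single bond, and neither C9 nor N8 bears a formal charge on the product side. At the saddle point C9, H4 and C4 form a three-membered ring, with N8 outside it. The product, `[CH3:4][CH2:9][N:8](N)C=O`, is new in one respect: an ethyl group stands on N8. In that group C9 now bears two hydrogens, the former H4 being one of them, and C4 bears three hydrogens as the methyl end. The two barriers are taken from the separated molecules; one level serves throughout, B3LYP-D3(BJ)/def2-SVP, for geometries and harmonic frequencies too; free energies are for ideal gases at 1 atm each, 298.15 K; in this class two molecules meet at the saddle point. Zero-point energy, thermal enthalpy and entropy all change on the way up; the first two changes, and minus the temperature times the third, make the electronic barrier a free energy of activation. This step's barrier goes from 16.4 kcal/mol in electronic energy to 24.9 kcal/mol in free energy: by +8.5 kcal/mol. At the saddle point the two partners travel and tumble as one body; the free motion that is lost shows in the entropy term, +8.9 kcal/mol by itself. 38 steps counted for the class: a median correction of +9.3 kcal/mol, four in five between +7.8 kcal/mol and +10.6 kcal/mol; this step's correction lies inside that range. To estimate a further step of this class, add 9.3 kcal/mol to its electronic barrier and expect to be within 1.5 kcal/mol, as for at least four in five counted steps. On this step the rule predicts 25.7 kcal/mol, the calculation finds 24.9 kcal/mol, 0.8 kcal/mol away, inside the margin.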